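How far can a person get with this step from the drawn structures alone, and where does the calculation land?

Let us start with what the forecaster could see, and what not. The forecaster had the structures, the bonds that change, the level and the medium, and it had no number from the calculation. Here is the reaction with its labels: `O=[C:3]([CH3:6])[N-:4][O:5][C:9](=O)c1ccc(F)cc1>>O=[C:3]=[N:4][CH3:6].O=[C:9](c1ccc(F)cc1)[O-:5]`. The step drawn here, read from left to right, is a Lossen rearrangement of an O-acyl hydroxamate anion to an isocyanate and a carboxylate ion.

Read the reactant `[CH3:6][C:3](=O)[N-:4][O:5][C:9](=O)c1ccc(F)cc1` atom by atom. The methyl carbon C6 is bonded to the carbonyl carbon C3. C3 is bonded to N4, which carries the formal negative charge. N4 is bonded to O5, and O5 is bonded to the carbonyl carbon C9, which bears a fluorinated benzene ring. On the right of the arrow stand `[CH3:6][N:4]=[C:3]=O` and `O=[C:9]([O-:5])c1ccc(F)cc1`. Compare the two sides and you can list the changes: C6-N4 forms, C6-C3 breaks and N4-O5 breaks. C3-N4 rises to a double bond. The methyl group therefore moves from C3 to N4, and O5 departs with the C9 carbonyl group as the carboxylate ion.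

Now follow the forecast. The forecaster reasoned that the negative nitrogen would push out the carboxylate while the methyl group moved across. The forecaster thought the carboxylate would leave readily, since its charge would spread over two oxygens and be drawn further by the fluorinated ring. The forecaster judged methyl a poor migrating group that would make the migration lag and raise the barrier. The forecaster assumed the continuum would treat the dispersed charge of the transition state and the localized charge of the reactant about alike. The forecaster inferred a figure for the barrier from these points. The N4-O5 bond should be strongly stretched at the transition state, since its cleavage was expected to lead the motion. The C6-N4 bond was expected to be still long, with the methyl group bridging C3 and N4. The forecaster reasoned that one bond far along and another only partly formed would put the transition state in a central position.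

Now to the calculation, and to energies. What follows is electronic energy at ωB97M-V/def2-TZVP on geometries from B3LYP-D3(BJ)/ma-def2-SVP (with p functions on hydrogen) in a conductor-like polarizable continuum model of water wherever nothing else is named, with each barrier counted from the reactant at its lowest located minimum; the geometries were optimised in that medium too. Between the two sides of the step stands a reaction energy of -26.6 kcal/mol in electronic energy between the separate, relaxed molecules of the two sides at ωB97M-V/def2-TZVP//B3LYP-D3(BJ)/ma-def2-SVP (with p functions on hydrogen) in a conductor-like polarizable continuum model of water. The climb comes out as a barrier of 29.0 kcal/mol in electronic energy above the reactant at its lowest located minimum at ωB97M-V/def2-TZVP//B3LYP-D3(BJ)/ma-def2-SVP (with p functions on hydrogen) in a conductor-like polarizable continuum model of water. The blind forecast of 27.0 kcal/mol for the barrier in electronic energy above the reactant at its lowest located minimum at ωB97M-V/def2-TZVP//B3LYP-D3(BJ)/ma-def2-SVP (with p functions on hydrogen) in a conductor-like polarizable continuum model of water came out 2.0 kcal/mol too low, which counts as a hit.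

Next comes the saddle point itself. It carries a single imaginary frequency of 544i cm-1, and the path has a single stage.

Look at the new bond to the methyl carbon. This bond has C6-N4 measuring 1.43 Å at the product end of the path and C6-N4 measuring 2.02 Å at the transition state. The forecast of 2.05 Å for C6-N4 came out 0.03 Å too long, which counts as a hit.

Now take the bond between nitrogen and the departing oxygen. It has N4-O5 measuring 1.46 Å at the reactant end of the path and N4-O5 measuring 2.19 Å at the transition state. The forecast of 1.95 Å for N4-O5 came out 0.24 Å too short.

The third of the changing bonds has C6-C3 measuring 1.52 Å at the reactant end of the path and C6-C3 measuring 1.71 Å at the transition state.

Lengths are one measure, and bond orders and charges are another. Bond orders are Wiberg bond orders in the IAO basis and charges are IAO charges, at B3LYP-D3(BJ)/ma-def2-SVP (with p functions on hydrogen). The optimised saddle point has a C6-N4 bond order of 0.34 at the transition state, a C6-C3 bond order of 0.58 and an N4-O5 bond order of 0.22. Two neighbouring bonds have a C3-N4 bond order of 1.73 and an O5-C9 bond order of 1.40.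

Charges come next, each beside its value in the reactant. For the departing oxygen the calculation has O5 with a charge of -0.28 e at the reactant end of the path and O5 with a charge of -0.59 e at the transition state. For the nitrogen it has N4 with a charge of -0.41 e at the reactant end of the path and N4 with a charge of -0.29 e at the transition state.

How far has each bond travelled along its own change? N4-O5 stands at 75% of its change in bond order. C6-C3 stands at 41% of its change in bond order. C6-N4 stands at 33% of its change in bond order. Along the path C6-N4 lags behind N4-O5, and along the path C6-C3 lags behind N4-O5.

The motion across the saddle point can be split up too. Of the stretching of the three forming and breaking bonds in the imaginary mode, N4-O5 makes up 45%.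

Now the three bonds as a set. The step has a synchronicity of 0.74 at the transition state, and the three forming and breaking bonds have made 50% of their change in bond order on average at the transition state. The blind forecast that the transition state would be central holds: the transition state is central.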